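Let us begin with what the forecaster could see, and what not. It had the two drawn structures, the list of bonds that change, and the method. It had no number from the calculation. You are in the same position for the next few minutes, so look at the reactant `C=[C:4]([C:9](C)=O)/[C:5](O)=[N:8]/C` and the product `C=[C:4]=[C:5](O)[N:8](C)[C:9](C)=O`.

What do the drawings tell you? The acetyl carbon C9 sits on C4 in the reactant and on N8 in the product. C9-C4 breaks and C9-N8 forms. Between the two ends lies C5, which bears the hydroxyl group. C5-C4 rises to a double bond, and C5-N8 drops to a single bond. The atoms C9, C4, C5 and N8 close a ring of four atoms at the transition state. The acetyl group thus moves across a unit of three atoms, and the product carries two cumulated double bonds at C4.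

How did the forecast run from there? The forecaster reasoned that an acyl group should migrate with greater ease than an alkyl group would. It reasoned that the lone pair on nitrogen could attack the carbonyl carbon while the old bond stretched. The forecaster thought that the hydroxyl group would help as well. Against this, the forecaster judged that the four-membered ring would be cramped, and it thought that the cumulated double bonds of the product would cost energy against the conjugated reactant. A high barrier was therefore expected. The forecaster argued that the product would lie above the reactant, so the transition state should look like the product. It expected the bond to C4 to be stretched a long way by then, and it expected the bond to N8 to be the shorter of the two.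

Now to the calculation, geometry before energy. At the saddle point the calculation gives lengths of 1.57 Å for C9-N8 and 2.02 Å for C9-C4 at the transition state. For reference, it gives C9-C4 measuring 1.53 Å at the reactant end of the path and C9-N8 measuring 1.39 Å at the product end of the path. The saddle point has a single imaginary frequency of 352i cm-1. Which bond moves in that mode? C9-C4 makes up 87% of the stretching of the two forming and breaking bonds in the imaginary mode.

How far have the bonds changed? A word on definitions: charges are IAO charges and bond orders are Wiberg bond orders in the IAO basis, at B3LYP-D3(BJ)/def2-SVP. By that count, on average the two forming and breaking bonds stand at 60% of their change in bond order at the transition state. As for the course of the path, along the path the bonds change in one stage. The charges tell you where the electrons are: the calculation gives -0.08 e on C4 at the reactant end of the path and -0.23 e on C4 at the transition state. On nitrogen it gives -0.33 e on N8 at the reactant end of the path and -0.13 e on N8 at the transition state.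

Then the energy. A convention comes ahead of it: what follows is electronic energy at ωB97M-V/def2-TZVP on geometries from B3LYP-D3(BJ)/def2-SVP in the gas phase wherever nothing else is named, with each barrier counted from the minimum at the reactant end of the path. How high is the climb? The calculation gives a barrier of 46.9 kcal/mol in electronic energy above the minimum at the reactant end of the path at ωB97M-V/def2-TZVP//B3LYP-D3(BJ)/def2-SVP in the gas phase. For the whole step it gives a reaction energy of 14.3 kcal/mol in electronic energy between the minima at the two ends of the path at ωB97M-V/def2-TZVP//B3LYP-D3(BJ)/def2-SVP in the gas phase.

Now go through the items one at a time. On the barrier: the blind forecast of 41.0 kcal/mol for the barrier in electronic energy above the minimum at the reactant end of the path at ωB97M-V/def2-TZVP//B3LYP-D3(BJ)/def2-SVP in the gas phase came out 5.9 kcal/mol too low. On the new bond to nitrogen: the blind forecast of 1.85 Å for C9-N8 at the transition state came out 0.28 Å too long. On the old bond to carbon: the forecast of 2.05 Å for C9-C4 came out 0.03 Å too long, which counts as a hit. On the position of the transition state: the blind forecast that the transition state would be late holds: this is a late transition state.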